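Which ends of this dipole and this alkene join up, and with which shape? I start with the two molecules. The dipole is `C[N+:2](=[CH2:5])[N-:8]C(=O)C(F)(F)F`. N2 carries a methyl group, the positive charge and a double bond to the methylene carbon C5. N8 carries the negative charge and the trifluoroacetyl group. The alkene is `CS(=O)(=O)[C:6](C)=[CH2:4]`. C6 holds a methyl group and the methylsulfonyl group. C4 is a methylene end.

The dipole offers C5 and N8. The alkene offers C4 and C6. I see two ways to pair them. One pairing is `C[N+:2](=[CH2:5])[N-:8]C(=O)C(F)(F)F.CS(=O)(=O)[C:6](C)=[CH2:4]>>CS(=O)(=O)[C@:6]1(C)[N:8](C(=O)C(F)(F)F)[N:2](C)[CH2:5][CH2:4]1`. There C5-C4 forms and N8-C6 forms. The substituted carbon ends up at nitrogen. The other pairing is `C[N+:2](=[CH2:5])[N-:8]C(=O)C(F)(F)F.CS(=O)(=O)[C:6](C)=[CH2:4]>>CS(=O)(=O)[C@:6]1(C)[CH2:5][N:2](C)[N:8](C(=O)C(F)(F)F)[CH2:4]1`. There C5-C6 forms and N8-C4 forms. The substituted carbon ends up at carbon. In both, C5-N2 drops to a single bond. In both, the carbon-carbon double bond of the alkene drops to a single bond.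

Now I read the products. Both drawn products are five-membered rings, and N2 and N8 stay joined in both. In `C[N:2]1[CH2:5][CH2:4][C@:6](C)(S(C)(=O)=O)[N:8]1C(=O)C(F)(F)F` C6 stands beside N8 and C4, and C4 is joined to C5. In `C[N:2]1[CH2:5][C@@:6](C)(S(C)(=O)=O)[CH2:4][N:8]1C(=O)C(F)(F)F` C6 stands between C5 and C4, and C4 is joined to N8.

Each pairing also comes in two shapes of the transition state, exo and endo. The two products of a pairing are drawn as mirror images, as `CN1C[C@](C)(S(C)(=O)=O)CN1C(=O)C(F)(F)F` beside `CN1C[C@@](C)(S(C)(=O)=O)CN1C(=O)C(F)(F)F` shows. The drawn configuration at C6 is arbitrary, since each path gives both enantiomers. Four paths stand open: exo substituted carbon at nitrogen, endo substituted carbon at carbon, exo substituted carbon at carbon, endo substituted carbon at nitrogen.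

Three questions remain. How far have the two new bonds come at each transition state? How high is each barrier? What goes along with the barrier?

I settle the measures now: the bond orders are of Wiberg's kind, in the IAO basis and the charges are IAO charges, at B3LYP-D3(BJ)/def2-SVP. The transition state is early in all four paths. I take the nitrogen pairing, with C5-C4 and N8-C6 as its new bonds. On average the two forming bonds stand at 28% of their change in bond order at the transition state of the exo substituted carbon at nitrogen path. On average the two forming bonds stand at 25% of their change in bond order at the transition state of the endo substituted carbon at nitrogen path. Now the carbon pairing, with C5-C6 and N8-C4 as its new bonds. On average the two forming bonds stand at 36% of their change in bond order at the transition state of the exo substituted carbon at carbon path. On average the two forming bonds stand at 35% of their change in bond order at the transition state of the endo substituted carbon at carbon path.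

On to the energies. Energies are given in electronic energy at ωB97M-V/def2-TZVP//B3LYP-D3(BJ)/def2-SVP in the gas phase, unless something else is named, and a barrier is counted from the separated molecules. I put all four paths side by side: in rising order of the barrier in electronic energy above the separated molecules at ωB97M-V/def2-TZVP//B3LYP-D3(BJ)/def2-SVP in the gas phase: the endo substituted carbon at carbon path, 4.7 kcal/mol; the exo substituted carbon at carbon path, 7.8 kcal/mol, and the endo substituted carbon at nitrogen path, 8.7 kcal/mol, about the same; the exo substituted carbon at nitrogen path, 13.3 kcal/mol. The series spans a range of 8.6 kcal/mol between the lowest and the highest value of the barrier in electronic energy above the separated molecules at ωB97M-V/def2-TZVP//B3LYP-D3(BJ)/def2-SVP in the gas phase in the series.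

I hold the pairing at carbon and change the shape. The barrier in electronic energy above the separated molecules at ωB97M-V/def2-TZVP//B3LYP-D3(BJ)/def2-SVP in the gas phase of the endo substituted carbon at carbon path lies 3.1 kcal/mol below that of the exo substituted carbon at carbon path. The endo substituted carbon at carbon path is favoured over the exo substituted carbon at carbon path, of the paths computed. Now I hold the shape at endo and change the pairing. The barrier in electronic energy above the separated molecules at ωB97M-V/def2-TZVP//B3LYP-D3(BJ)/def2-SVP in the gas phase of the endo substituted carbon at carbon path lies 4.0 kcal/mol below that of the endo substituted carbon at nitrogen path.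

Now the products. In rising order of the reaction energy in electronic energy between the separate, relaxed molecules of the two sides at ωB97M-V/def2-TZVP//B3LYP-D3(BJ)/def2-SVP in the gas phase: the endo substituted carbon at nitrogen path, -47.9 kcal/mol, and the exo substituted carbon at nitrogen path, -47.9 kcal/mol, and the endo substituted carbon at carbon path, -47.0 kcal/mol, and the exo substituted carbon at carbon path, -47.0 kcal/mol, about the same.

Back to the transition states. I ask how evenly the new bonds move on the carbon pairing. N8-C4 and C5-C6 are about equally far along at the transition state of the exo substituted carbon at carbon path, and at the transition state of the endo substituted carbon at carbon path, N8-C4 and C5-C6 are about equally far along. I ask the same across all four paths. In rising order of the synchronicity at the transition state: the endo substituted carbon at nitrogen path, 0.77, and the exo substituted carbon at nitrogen path, 0.77, about the same; the endo substituted carbon at carbon path, 0.94, and the exo substituted carbon at carbon path, 0.96, about the same.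

N8 carries the negative charge in the drawn dipole. I follow that atom on each path. In rising order of the charge on N8 at the transition state: the endo substituted carbon at nitrogen path, -0.33 e, and the exo substituted carbon at nitrogen path, -0.33 e, about the same; the endo substituted carbon at carbon path, -0.26 e, and the exo substituted carbon at carbon path, -0.26 e, about the same.

Does the mean share of bond change made at the transition state go along with the barrier?

Among the four paths, in every pair that differs in both, the lower barrier in electronic energy above the separated molecules at ωB97M-V/def2-TZVP//B3LYP-D3(BJ)/def2-SVP in the gas phase goes with the larger mean share of their change in bond order that the two forming bonds have made at the transition state; in two further pairs the barrier differs though that share does not.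

Does the charge on N8 at the transition state go along with the barrier?

Among the four paths, in every pair that differs in both, the lower barrier in electronic energy above the separated molecules at ωB97M-V/def2-TZVP//B3LYP-D3(BJ)/def2-SVP in the gas phase goes with the less negative charge on N8 at the transition state; in two further pairs the barrier differs though that charge does not.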